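The forecaster could see the structures, the bonds that change, the level, the medium and what was asked; it could see no number of the calculation. Anyone who wants to weigh its reasoning has to start from the same place, with the drawing alone. The reaction is `F/[CH:4]=[CH:2]/[CH:8]=[CH2:1].Fc1cc(F)cc([CH:9]=[O:7])c1>>Fc1cc(F)cc([C@H:9]2[C@@H:4](F)[CH:2]=[CH:8][CH2:1][O:7]2)c1`.

The step drawn here, read from left to right, is a hetero-Diels-Alder reaction of a diene with a heterodienophile.

Partner A is `[CH2:1]=[CH:8]/[CH:2]=[CH:4]/F`, which bears C1, C2, C4 and C8, and partner B is `[O:7]=[CH:9]c1cc(F)cc(F)c1`, which bears O7 and C9.

What does the drawing settle by itself? C4, the carbon that bears fluorine, forms a new bond to C9, the aldehyde carbon that carries the aryl ring with its two fluorines; this new bond is C4-C9. At the other terminus C1, the methylene end of the diene, forms a new bond to O7, and this new bond is C1-O7. Two bonds form, and a six-membered ring closes through C9, C4, C2, C8, C1 and O7. C9-O7 drops to a single bond, C4-C2 and C8-C1 each drop to a single bond, and C2-C8 rises to a double bond. What the drawing leaves open is what the step costs, how long the two new bonds are at the transition state, and where on the path that state stands.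

The forecaster judged the carbonyl a poor dienophile with a strong pi bond. It reasoned that the two fluorines on the aryl ring would make C9 more electrophilic and that this would help. It expected the fluorine on C4 to make that end the more polarisable partner for C9, probably a mistake, since fluorine is barely polarisable and, as a weak pi donor, tends to make the far end, C1, the more nucleophilic. The forecaster inferred the height of the barrier from this balance. The forecaster reasoned that C4-C9 would be the further formed of the two new bonds at the transition state, with C1-O7 the longer. It reasoned that oxygen would bond to carbon over a longer distance, a mistaken premise since C-O bonds are normally shorter than C-C bonds, and that charge on oxygen should be tolerated until late. It judged that a transition state with one bond formed and the other begun would be central overall on the path.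

Now the calculation, and a height means nothing until one knows how it is counted: the setting, unless another is named: enthalpy, ωB97M-V/def2-TZVP//B3LYP-D3(BJ)/def2-SVP, the gas phase, with a barrier measured from the separated molecules. How high is the pass? The calculation gives a barrier that comes to 25.4 kcal/mol above the separated molecules, in enthalpy at ωB97M-V/def2-TZVP//B3LYP-D3(BJ)/def2-SVP in the gas phase. The blind forecast of 28.0 kcal/mol for the barrier in enthalpy above the separated molecules at ωB97M-V/def2-TZVP//B3LYP-D3(BJ)/def2-SVP in the gas phase came out 2.6 kcal/mol too high. For the end of the path the computed value is a reaction energy of -21.3 kcal/mol between the separate, relaxed molecules of the two sides, in enthalpy at ωB97M-V/def2-TZVP//B3LYP-D3(BJ)/def2-SVP in the gas phase.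

An energy says nothing yet about geometry, so the next thing to ask for is a distance, together with a yardstick to hold it against. The yardstick is the same bond in the finished ring. The product side has C4-C9 at 1.54 Å at the product end of the path, and the optimised saddle has C4-C9 at 2.09 Å at the transition state. The forecast of 2.05 Å for C4-C9 came out 0.04 Å too short, which counts as a hit. The same two readings are needed at the oxygen terminus. There the product side has C1-O7 at 1.42 Å at the product end of the path, and the optimised saddle has C1-O7 at 1.94 Å at the transition state. The forecast of 2.45 Å for C1-O7 came out 0.51 Å too long. The guess that C1-O7 would be the longer of the two new bonds did not hold.

Two further measures are needed from here on, and they need a definition: by bond order is meant the Wiberg bond order in the IAO basis, by charge the IAO charge, at B3LYP-D3(BJ)/def2-SVP. Which pair of frontier orbitals stands closer, and how much charge crosses between the partners? The gap from the HOMO of partner A to the LUMO of partner B at B3LYP-D3(BJ)/def2-SVP, 4.1 eV, is smaller than the gap from the HOMO of partner B to the LUMO of partner A at B3LYP-D3(BJ)/def2-SVP, 6.5 eV. Partner A has given up 0.22 e of charge at the transition state, and partner B has taken up 0.22 e of charge at the transition state. One atom can be checked directly: at the methylene end the path starts from C1 with a charge of -0.29 e at the reactant end of the path and then shows C1 with a charge of -0.12 e at the transition state.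

The bonds that already exist have to be read as well. Within the diene the optimised saddle holds a C2-C8 bond order of 1.45, a C4-C2 bond order of 1.36 and a C8-C1 bond order of 1.42. The carbonyl shows a C9-O7 bond order of 1.40.

How many stages does the path have? Along the path the bonds change in one stage. The two new bonds carry a C4-C9 bond order of 0.41 at the transition state and a C1-O7 bond order of 0.42. How far is that on the way from the reactants to the product? C4-C9 stands at 43% of its change in bond order, and C1-O7 stands at 44% of its change in bond order. The two forming bonds have made 43% of their change in bond order on average. The blind forecast that the transition state would be central holds: this is a central transition state.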